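Start with the groups around the reacting atoms in `C/[N:4]=[C:8](C)/[CH:2]=[C:5](/C)[O:6][C:1](C)=O>>C[N:4](/[C:8](C)=[CH:2]\[C:5](C)=[O:6])[C:1](C)=O`. On the left-hand side, N4 carries a methyl group, C8 and C5 carry one each, C2 carries a single hydrogen, and O6 carries an acetyl group whose carbonyl carbon is C1. As drawn, from left to right, this step is a 1,5-shift of an acyl group from oxygen to nitrogen. The reactant is an enol acetate with an imine at the other end of its chain: N4 is double-bonded to C8, C8 is singly bonded to C2, C2 is double-bonded to C5, and C5 is singly bonded to O6. The product has a ketone, with O6 as the oxygen on C5, and an amide at N4, and the two are joined through a carbon-carbon double bond between C8 and C2. N4 has three carbons on it in the product: its methyl group, C8 and C1. The new bond on the product side is N4-C1, and O6-C1 is gone: C1 passes from O6 to N4, carrying its methyl group and its carbonyl oxygen. In the same step, C8-C2 rises to a double bond and C5-O6 rises to a double bond, while N4-C8 drops to a single bond and C2-C5 drops to a single bond.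

Both levels are run on one set of geometries, from B3LYP-D3(BJ)/def2-SVP; each reaction energy is taken between the reactant and the product, each at its lowest located minimum; all energies are electronic energies in the gas phase. From B3LYP-D3(BJ)/def2-SVP to ωB97M-V/def2-TZVP this step's reaction energy goes from -11.1 kcal/mol to -9.6 kcal/mol: a shift of +1.5 kcal/mol. Within the class, over 156 counted steps, the same change of level shifts the reaction energy by +2.6 kcal/mol in the median, by +0.7 kcal/mol to +3.4 kcal/mol in eight of ten; this step, one of those counted, lies inside that span. Given a further step of the class, add 2.6 kcal/mol to its reaction energy at B3LYP-D3(BJ)/def2-SVP to estimate the one at ωB97M-V/def2-TZVP, allowing 1.9 kcal/mol (how far that span reaches from its median); the margin tells how well the one level can stand in for the other in this class, not how accurate either is. Applied to this step, the rule turns -11.1 kcal/mol into -8.5 kcal/mol (plus 2.6 kcal/mol); at ωB97M-V/def2-TZVP the calculation gives -9.6 kcal/mol; the two values lie 1.1 kcal/mol apart, inside the margin.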